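`C[C@H]1[C@@H](N)[N@@H+:7]2[CH-:6][C@:4]12C`

Two changes define this step: N7-C4 breaks, and C4-C6 rises to a double bond. The reactant, `C[C@H]1[C@@H](N)[N@@H+:7]2[CH-:6][C@:4]12C`, carries a three-membered ring made of N7, C6 and C4, fused along N7-C4 to a four-membered ring that holds the amino-bearing carbon and the methyl-bearing carbon. As drawn, N7 has a formal positive charge and C6 a formal negative charge, and C4 bears a methyl group. Once the fusion bond is gone, both small rings are opened into one ring of five atoms, and the formal charges vanish from the drawing: the product `CC1C(N)[NH:7][CH:6]=[C:4]1C` has a neutral N7 with its hydrogen, bonded to C6, and C6 is doubly bonded to C4. No atom migrates and no new single bond is made. At the saddle point the reacting atoms form a ring of three atoms, namely N7, C6 and C4.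

The saddle point and the minima on both sides of it were optimised at B3LYP-D3(BJ)/def2-SVP; every other level discussed below is a single point on those geometries. What this case can show is limited to the following questions. How high is the barrier at the level of the geometries? How does the number move when the energy is evaluated again at the two other levels? What energy separates the two ends of the path, and does that number move as well?

A convention is needed for the energies: what follows is electronic energy at B3LYP-D3(BJ)/def2-SVP in the gas phase wherever nothing else is named, with each barrier counted from the minimum at the reactant end of the path. For the ring opening the calculation gives a 12.8 kcal/mol barrier in electronic energy above the minimum at the reactant end of the path at B3LYP-D3(BJ)/def2-SVP in the gas phase. Between the two minima it gives a reaction energy of -77.7 kcal/mol in electronic energy between the minima at the two ends of the path at B3LYP-D3(BJ)/def2-SVP in the gas phase.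

The first single-point level yields a 15.5 kcal/mol barrier in electronic energy above the minimum at the reactant end of the path at M06-2X/def2-TZVP//B3LYP-D3(BJ)/def2-SVP in the gas phase. As for the shift, set against B3LYP-D3(BJ)/def2-SVP, M06-2X/def2-TZVP//B3LYP-D3(BJ)/def2-SVP raises the barrier, counted from the minimum at the reactant end of the path, by 2.7 kcal/mol, both in electronic energy in the gas phase. The same level gives a reaction energy of -74.1 kcal/mol in electronic energy between the minima at the two ends of the path at M06-2X/def2-TZVP//B3LYP-D3(BJ)/def2-SVP in the gas phase.

The second single-point level yields a 14.5 kcal/mol barrier in electronic energy above the minimum at the reactant end of the path at ωB97M-V/def2-TZVP//B3LYP-D3(BJ)/def2-SVP in the gas phase. Here, set against B3LYP-D3(BJ)/def2-SVP, ωB97M-V/def2-TZVP//B3LYP-D3(BJ)/def2-SVP raises the barrier, counted from the minimum at the reactant end of the path, by 1.7 kcal/mol, both in electronic energy in the gas phase. For the two ends of the path, the calculation gives a reaction energy of -74.4 kcal/mol in electronic energy between the minima at the two ends of the path at ωB97M-V/def2-TZVP//B3LYP-D3(BJ)/def2-SVP in the gas phase.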